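How high is the barrier that a methylated five-membered ring meets as it turns against a substituted pyridone? The case is this compound: `c1cc(ccc1-c1[cH:7][c:3](-[c:8]2[n:6]([CH3:5])cc[cH:9]2)[c:2]([C:10]#N)c(=O)[nH]1)Br` The six-membered ring is a pyridone, its carbonyl carbon bonded to C2 and its ring nitrogen carrying a hydrogen, and a bromophenyl group sits on the ring carbon bonded to C7. The moving part is the pyrrole ring, which holds N6 and C9 and joins the pyridone through the bond C8-C3. The motion is the passage of two linked aromatic rings through a common plane. Next to the axis, C2 bears a cyano group, C7 bears a hydrogen, N6 bears a methyl group and C9 bears a hydrogen. Both geometries and energies rest on OrbMol v2 (a neural network potential).

The forecaster had the drawing and the motion alone, and it reasoned from the two contacts of the form with both rings in one plane. It judged the methyl group on N6 pressing against H7 to be the main clash, a true contact only partly relieved by the wider outer angles of a five-membered ring. On the other side it saw H9 pointing at the cyano carbon C10, and it rated this a moderate repulsion against a slim, linear group, one that still left little room for splaying in the plane. It therefore pictured a strongly twisted start that stopped short of perpendicular, with donation from the electron-rich pyrrole ring into the electron-poor pyridone favouring some flattening. It also turned the rings a little further than in a simple benzene carrying the same pyrrole ring, on account of the extra group beside the axis. It built the barrier from both contacts, the methyl contact first and the cyano contact as a smaller addition, since the rings had to bend at C3 and C8 to relieve both sides at once, and it offset that cost by the conjugation regained in the plane. It settled on a low barrier and fast rotation.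

The calculated path runs from one minimum across the top to its counterpart. At the top the twist about C8-C3 comes to 0°; it is about 45° at the outset and about 45° at the finish. At the top N6 faces C7 and C9 faces C2. The dihedral angle N6-C8-C3-C2 measures -179° at the top. The potential stands in for ωB97M-V with def2-TZVPD. Two contacts mark the path. Where N6 passes C7, the nearest approach is H5···H7 at 2.00 Å, and at the top, where C9 meets C2, H9···C10 is down to 2.28 Å. At the outset the angle C8-C3-C2 is 122°, at the top 123°, at the finish 122°, while C8-C3 stays at 1.46 Å throughout. The energies complete the account. The scale is gas-phase electronic energy, from the starting minimum. End minus start comes to 0.0 kcal/mol, and the two count as level. The passage carries a 4.9 kcal/mol barrier. The path was followed from one starting conformer. The forecast can now be set against these figures. On the barrier the forecaster said 5.5 kcal/mol, which is 0.6 kcal/mol too high. The guess for the twist at the start, 55°, lay about 10° too wide. Only this passage was computed, not the one that brings N6 past C2.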